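Start with what sits on the reacting atoms in `CCc1cccc([C:5]#[N+:1][S-:6])c1.Br[C:3]#[CH:8]>>CCc1cccc(-[c:5]2[n:1][s:6][c:3](Br)[cH:8]2)c1`. C5 carries a benzene ring with an ethyl group meta to it. From C5 a triple bond runs to N1, which bears a formal plus charge, and N1 is joined to S6, the end atom, which bears a formal minus charge. The partner is a two-carbon alkyne: C3 carries bromine and C8 carries hydrogen. The step drawn here, read from left to right, is a 1,3-dipolar cycloaddition of a nitrile sulfide to an alkyne. On the right stands one neutral molecule, with a new five-membered ring made of one nitrogen, one sulfur and three carbons. Two new bonds close this ring: C5-C8 joins the carbon that carries the benzene ring to the alkyne carbon that carries hydrogen, and S6-C3 joins sulfur to the carbon that carries bromine. No bond is gone on the product side. N1 and S6 bear no formal charge there. C5-N1 and C8-C3 are the two triple bonds of the left side, and on the right each is a bond of the new ring.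

All energies are electronic energies in the gas phase; one set of geometries, optimised at B3LYP-D3(BJ)/def2-SVP, serves both levels; a reaction energy is the difference between the separate, relaxed molecules of the two sides. This step's reaction energy is -83.0 kcal/mol at M06-2X/def2-TZVP and -90.0 kcal/mol at ωB97M-V/def2-TZVP: a shift of -7.0 kcal/mol. Within the class, over 396 counted steps, the median shift is -6.8 kcal/mol and eight of ten fall between -7.8 kcal/mol and -5.9 kcal/mol; among those counted, this step lies inside that span. On a further step of the class, the class's rule gives that step's reaction energy at ωB97M-V/def2-TZVP as the one at M06-2X/def2-TZVP less 6.8 kcal/mol, allowing 1.0 kcal/mol, that span's farthest reach from its median; what the margin covers is the shift's spread among the counted steps, not the error of either level. On this step: -83.0 kcal/mol less 6.8 kcal/mol gives -89.8 kcal/mol, where ωB97M-V/def2-TZVP gives -90.0 kcal/mol, 0.2 kcal/mol away, inside the margin.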